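`CS[C:5](=[S:1])[O:2][c:4]1ccccc1C(F)F`

Note to self on this step: the bond to make is C4-S1 and the bond to break is C4-O2, in `CS[C:5](=[S:1])[O:2][c:4]1ccccc1C(F)F>>CS[C:5]([S:1][c:4]1ccccc1C(F)F)=[O:2]`.

Reading the left side: C4 is a carbon of a six-membered benzene ring, and the ring carbon next to it carries a difluoromethyl group. O2 joins C4 to C5. C5 has three neighbours: O2, S1 by a double bond, and a second sulfur that carries a methyl group. Reading the right side: C4 now has S1 as its neighbour, and O2 is bonded to C5 alone, by a double bond. C5 still has the same three neighbours, and the methyl-bearing sulfur is in the same place on both sides of the arrow. The difluoromethyl group also stays where it was on the ring. S1 and O2 both stay on C5, so C4 is the atom that changes partner, passing between two atoms held by the same carbon. At C5 itself, O2-C5 rises to a double bond and C5-S1 drops to a single bond.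

As drawn, from left to right, this step is a 1,3 shift of an aryl group from oxygen to sulfur in O-aryl thiono compounds.

Three things to settle: where the transition state lies on the path, how high it stands, and how far the two drawn bonds have come there.

Conventions for these notes: energies are given in electronic energy at B3LYP-D3(BJ)/def2-SVP in the gas phase and a barrier is counted from the minimum at the reactant end of the path, unless something else is named. The bond orders are of Wiberg's kind, in the IAO basis.

Start at C4, with C4-S1 and C4-O2 as the two distances to read: 27% of the way along the stretch of the path in which the bonds change, the electronic energy at B3LYP-D3(BJ)/def2-SVP in the gas phase lies 31.5 kcal/mol above the minimum at the reactant end of the path; C4-S1 measures 2.44 Å (bond order 0.23), C4-O2 measures 1.64 Å (0.74).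

Where does the transition state lie? The transition state comes at 49% of the stretch of the path in which the bonds change.

How far have those two bonds come there, going by their bond orders? The two forming and breaking bonds have made 53% of their change in bond order at the transition state, on average: by that measure (under 40% early, over 60% late) it is central; where it lies on the way, in per cent of the stretch, is another measure.

How high does the transition state stand? In the calculation the climb comes out as a 39.6 kcal/mol barrier above the minimum at the reactant end of the path, in electronic energy at B3LYP-D3(BJ)/def2-SVP in the gas phase. Beside it stands a 41.0 kcal/mol barrier above the minimum at the reactant end of the path, in electronic energy at ωB97M-V/def2-TZVP//B3LYP-D3(BJ)/def2-SVP in the gas phase.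

The path has a single stage.

Then C4-S1 and C4-O2 again, on the product side of the transition state: 96% of the way along the stretch of the path in which the bonds change, the electronic energy at B3LYP-D3(BJ)/def2-SVP in the gas phase lies 14.9 kcal/mol above the minimum at the reactant end of the path; C4-S1 measures 2.00 Å (bond order 0.93), C4-O2 measures 2.26 Å (0.04).

From the point at 96% of that stretch the energy has 26.8 kcal/mol yet to fall to the minimum at the product end of the path. The calculation gives a reaction energy that comes to -11.9 kcal/mol between the minima at the two ends of the path, in electronic energy at B3LYP-D3(BJ)/def2-SVP in the gas phase.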